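The alkene `C1CC[C:2](C2CC2)=[CH:9]C1` carries a cyclopropyl group on C2 and a single hydrogen on C9, and both carbons belong to a six-membered ring. Its partner `[N-:4]=[N+:8]=[O:6]` has oxygen O6 at one end and nitrogen N4 at the other, with N8 between them. The step as drawn is `[N-:4]=[N+:8]=[O:6].C1CC[C:2](C2CC2)=[CH:9]C1>>C1CC[C@:2]2(C3CC3)[O:6][N:8]=[N:4][C@@H:9]2C1`. As drawn, from left to right, this step is a 1,3-dipolar cycloaddition of nitrous oxide to an alkene. The new bonds O6-C2 and N4-C9 close a five-membered ring fused to the six-membered ring. C2-C9 drops to a single bond, and so does O6-N8.

The forecaster reasoned that the strong bonding of nitrous oxide and its awkward frontier orbitals would make it a reluctant dipole. It reasoned that the cyclopropyl group should stabilise developing positive character on C2, and that this electronic match should lower the barrier somewhat. The forecaster expected that group and the fused ring to take back part of that gain. For the overall energy, trading two pi bonds for two new bonds should pay, while the weak nitrogen-oxygen bond of the new ring should temper that gain.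

What follows is electronic energy at ωB97M-V/def2-TZVP on geometries from B3LYP-D3(BJ)/def2-SVP in the gas phase, with each barrier counted from the separated molecules, wherever nothing else is named. The calculation arrives at a 28.4 kcal/mol barrier above the separated molecules, in electronic energy at ωB97M-V/def2-TZVP//B3LYP-D3(BJ)/def2-SVP in the gas phase. On the height of the step, the blind forecast of 27.0 kcal/mol for the barrier in electronic energy above the separated molecules at ωB97M-V/def2-TZVP//B3LYP-D3(BJ)/def2-SVP in the gas phase came out 1.4 kcal/mol too low, which counts as a hit.

The count can also start at the complex that the two partners form. That start yields a 32.1 kcal/mol barrier above the complex of the two partners, in electronic energy at ωB97M-V/def2-TZVP//B3LYP-D3(BJ)/def2-SVP in the gas phase. One saddle point has two zeros here. Counted from the complex of the two partners the barrier in electronic energy at B3LYP-D3(BJ)/def2-SVP in the gas phase is 5.1 kcal/mol higher than counted from the separated molecules. One caution: in a basis of this size each partner borrows the other's basis functions once the two are close, which lowers the complex and the transition state by a few kcal/mol against the separated molecules (basis-set superposition).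

Next comes the choice of method, with the structures left untouched. Keeping the structures of the saddle point and of the minima on both sides as B3LYP-D3(BJ)/def2-SVP gave them, the barrier in electronic energy above the separated molecules in the gas phase is 22.8 kcal/mol at B3LYP-D3(BJ)/def2-SVP, 27.4 kcal/mol at M06-2X/6-311+G(d,p), 27.6 kcal/mol at ωB97X-D/6-311+G(d,p), 27.6 kcal/mol at ωB97X-D/def2-SVP and 28.4 kcal/mol at ωB97M-V/def2-TZVP. Set against the starting method, from B3LYP-D3(BJ)/def2-SVP to M06-2X/6-311+G(d,p)//B3LYP-D3(BJ)/def2-SVP the barrier, counted from the separated molecules, rises by 4.6 kcal/mol; both barriers are in electronic energy in the gas phase. Next, from B3LYP-D3(BJ)/def2-SVP to ωB97X-D/6-311+G(d,p)//B3LYP-D3(BJ)/def2-SVP the barrier, counted from the separated molecules, rises by 4.8 kcal/mol; both barriers are in electronic energy in the gas phase. The last of these comparisons is this: from B3LYP-D3(BJ)/def2-SVP to ωB97X-D/def2-SVP//B3LYP-D3(BJ)/def2-SVP the barrier, counted from the separated molecules, rises by 4.8 kcal/mol; both barriers are in electronic energy in the gas phase.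

The solvent shifts come at the end of this survey. The barrier, counted from the separated molecules, moves by 0.3 kcal/mol on the way from the gas phase into a conductor-like polarizable continuum model of toluene, at B3LYP-D3(BJ)/def2-SVP, in electronic energy: the two values count as about the same. Alongside it, the barrier, counted from the separated molecules, moves by 0.4 kcal/mol on the way from the gas phase into the SMD (solvation model based on density) continuum model of toluene, at B3LYP-D3(BJ)/def2-SVP, in electronic energy: the two values count as about the same. For the other medium, the barrier, counted from the separated molecules, moves by 0.6 kcal/mol on the way from the gas phase into a conductor-like polarizable continuum model of acetonitrile, at B3LYP-D3(BJ)/def2-SVP, in electronic energy: the two values count as about the same. The second model of that medium differs: the barrier, counted from the separated molecules, falls by 1.5 kcal/mol on the way from the gas phase into the SMD (solvation model based on density) continuum model of acetonitrile, at B3LYP-D3(BJ)/def2-SVP, in electronic energy.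

The step delivers a reaction energy that comes to -8.9 kcal/mol between the minima at the two ends of the path, in electronic energy at ωB97M-V/def2-TZVP//B3LYP-D3(BJ)/def2-SVP in the gas phase. The geometry's own method has a reaction energy that comes to -1.9 kcal/mol between the minima at the two ends of the path, in electronic energy at B3LYP-D3(BJ)/def2-SVP in the gas phase. The two sides yield a reaction energy that comes to -14.1 kcal/mol between the separate, relaxed molecules of the two sides, in electronic energy at ωB97M-V/def2-TZVP//B3LYP-D3(BJ)/def2-SVP in the gas phase. The blind forecast of -17.0 kcal/mol for the reaction energy in electronic energy between the separate, relaxed molecules of the two sides at ωB97M-V/def2-TZVP//B3LYP-D3(BJ)/def2-SVP in the gas phase came out 2.9 kcal/mol too low.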